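Two bonds have to break in `Cl[C:4]1=[C:3](C2CCC2)[CH2:8][C:5](=[O:7])[CH2:9]1>>[O+:7]#[C-:5].Cl[C:4](=[CH2:9])[C:3](C1CCC1)=[CH2:8]`: C9-C5 and C8-C5. Both join the carbonyl carbon C5 to a methylene carbon of the five-membered ring, and no new bond between separate atoms has to be made. What is made lies in the bonds that stay. C9-C4 rises to a double bond, C3-C8 rises to a double bond, and C4-C3 drops to a single bond. C5-O7, drawn double in the ketone, is drawn triple in the carbon monoxide that leaves. C4 keeps its chlorine, C3 keeps its cyclobutyl group, and the four-membered ring of that group stays closed.

As drawn, from left to right, this step is a cheletropic loss of carbon monoxide from a cyclic ketone to a diene.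

Where does this step stand in energy? The saddle point and the minima on both sides were optimised at B3LYP-D3(BJ)/def2-SVP in the gas phase, and every other level named below is a single point on those structures. How high is the barrier at each level, and how far does it differ from one level to the next? The level is B3LYP-D3(BJ)/def2-SVP in the gas phase and the energies are given in electronic energy, unless something else is named; a barrier is counted from the reactant at its lowest located minimum.

The shifts come before the barriers. What does the dispersion term alone amount to? At B3LYP-D3(BJ)/def2-SVP, in electronic energy, the D3(BJ) dispersion term lowers the barrier, counted from the reactant at its lowest located minimum, by 1.6 kcal/mol.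

The next level to ask about is M06-2X/def2-TZVP. What does going there do to the barrier? Set against B3LYP-D3(BJ)/def2-SVP, M06-2X/def2-TZVP//B3LYP-D3(BJ)/def2-SVP moves the barrier, counted from the reactant at its lowest located minimum, by 0.1 kcal/mol, which counts as about the same, both in electronic energy in the gas phase.

The remaining level is ωB97X-D/6-311+G(d,p). How does the barrier stand there? Set against B3LYP-D3(BJ)/def2-SVP, ωB97X-D/6-311+G(d,p)//B3LYP-D3(BJ)/def2-SVP raises the barrier, counted from the reactant at its lowest located minimum, by 5.3 kcal/mol, both in electronic energy in the gas phase.

Now the barriers themselves, taken in the same order. The ketone faces a barrier in electronic energy above the reactant at its lowest located minimum at B3LYP-D3(BJ)/def2-SVP in the gas phase that comes to 55.5 kcal/mol. Next stands a barrier in electronic energy above the reactant at its lowest located minimum at B3LYP/def2-SVP//B3LYP-D3(BJ)/def2-SVP in the gas phase that comes to 57.1 kcal/mol. Then comes a barrier in electronic energy above the reactant at its lowest located minimum at M06-2X/def2-TZVP//B3LYP-D3(BJ)/def2-SVP in the gas phase that comes to 55.4 kcal/mol. The last of the four is a barrier in electronic energy above the reactant at its lowest located minimum at ωB97X-D/6-311+G(d,p)//B3LYP-D3(BJ)/def2-SVP in the gas phase that comes to 60.8 kcal/mol.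

The step also has its end point, with the ketone on one side of the arrow and carbon monoxide and the diene on the other. What lies between the two sides in energy? The calculation has a reaction energy in electronic energy between the separate, relaxed molecules of the two sides at B3LYP-D3(BJ)/def2-SVP in the gas phase that comes to 32.1 kcal/mol. Next stands a reaction energy in electronic energy between the separate, relaxed molecules of the two sides at B3LYP/def2-SVP//B3LYP-D3(BJ)/def2-SVP in the gas phase that comes to 29.5 kcal/mol. Then comes a reaction energy in electronic energy between the separate, relaxed molecules of the two sides at M06-2X/def2-TZVP//B3LYP-D3(BJ)/def2-SVP in the gas phase that comes to 24.9 kcal/mol. The last of the four is a reaction energy in electronic energy between the separate, relaxed molecules of the two sides at ωB97X-D/6-311+G(d,p)//B3LYP-D3(BJ)/def2-SVP in the gas phase that comes to 31.1 kcal/mol.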